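`[CH2:8]=[N+:3]=[N-:1].COC[C:4]#[N:2]`

Five atoms make up the ring in which the bonds change: C8, N3 and N1 of diazomethane, `[CH2:8]=[N+:3]=[N-:1]`, and C4 and N2 of the cyano group of methoxyacetonitrile, `COC[C:4]#[N:2]`. The whole step is drawn as `[CH2:8]=[N+:3]=[N-:1].COC[C:4]#[N:2]>>COC[C:4]1=[N:2][N:1]=[N:3][CH2:8]1`. Two bonds form, C8-C4 and N1-N2, and the three atoms of the diazo unit and the two atoms of the cyano group close into one ring. C8-N3 drops to a single bond and C4-N2 drops from a triple to a double bond in the same step. The carbon end of the diazo unit ends up bonded to the nitrile carbon, and the terminal nitrogen ends up bonded to the nitrile nitrogen.

The second reaction differs in one group. In `C[CH:8]=[N+:3]=[N-:1]` a methyl group replaces one of the two hydrogens on C8, while the nitrile partner stays as it was. The ring formed in the hydrogen member is `COC[C:4]1=[N:2][N:1]=[N:3][CH2:8]1`, and the ring formed in the methyl member is `COC[C:4]1=[N:2][N:1]=[N:3][C@H:8]1C`. The varied group sits directly on an atom that gains a bond. What does this one substitution do to the barrier? Does it reach C8-C4, the new bond at the substituted atom? Does it reach N1-N2, the new bond at the opposite end of the ring? What charge does C8 carry once the partners meet, and where does the step end?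

The energies come in at this point. Unless something else is named, barriers are counted from the separated molecules and given in electronic energy, in the gas phase, at ωB97M-V/def2-TZVP//B3LYP-D3(BJ)/def2-SVP. In the calculation, going from the hydrogen member to the methyl member lowers the barrier in electronic energy above the separated molecules at ωB97M-V/def2-TZVP//B3LYP-D3(BJ)/def2-SVP in the gas phase by 2.6 kcal/mol, from 18.0 kcal/mol to 15.4 kcal/mol.

Next come the two saddle points. Bond orders are Wiberg bond orders in the IAO basis and charges are IAO charges, at B3LYP-D3(BJ)/def2-SVP. On their place along the path, the transition state is early in both members. The group stands on C8. The bond to look at next is C8-C4, formed at that very atom; then comes N1-N2, formed at the opposite end of the ring. The charges on N1, C4 and N2 belong to the same inspection. The two members are about the same in the C8-C4 distance, the N1-N2 distance, the charge on N1, the charge on C4 and the charge on N2, all at the transition state. The charge on C8 itself, the atom that holds the group, remains to be read. The charge on C8 at the transition state of the methyl member, -0.12 e, is more positive than that at the transition state of the hydrogen member, -0.28 e.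

A further comparison uses the method that produced the geometries: the barrier in electronic energy above the separated molecules at B3LYP-D3(BJ)/def2-SVP in the gas phase for the hydrogen member, 14.1 kcal/mol, is higher than that for the methyl member, 11.6 kcal/mol. For the end of the step, with both rings closed, the reaction energy in electronic energy between the separate, relaxed molecules of the two sides at ωB97M-V/def2-TZVP//B3LYP-D3(BJ)/def2-SVP in the gas phase for the methyl member, -19.6 kcal/mol, is lower than that for the hydrogen member, -17.0 kcal/mol.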